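The forecaster saw the structures, the bonds that change, the level and the medium. It saw no energy, no length and no charge. I start from the same place. The step as drawn: `C=[C:9](C)/[CH:3]=[C:4](/N)[N:6](C)N>>C=[C:9](C)[N:6](C)N.N[C:4]#[CH:3]`.

I read the left side atom by atom. C4 carries an amino group and N6, and a double bond joins it to C3. C3 is bonded to C9. C9 bears a methyl group and a methylene end. N6 carries a methyl group and an amino group.

Now the right side. N6 sits on C9, and C3 and C4 are left as an amino-substituted triple bond. Three bonds are on my list so far. N6-C9 forms. C9-C3 breaks. N6-C4 breaks. C4-C3 is drawn double on the left and triple on the right. The reacting atoms N6, C4, C3 and C9 form a ring of four atoms.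

What did the forecaster make of this? The forecaster thought the four-centre shift orbitally unfavourable. It reasoned that the array would have to twist strongly to let the lone pair of N6 reach C9, and that the barrier would pay for this. The forecaster expected N6-C4 to lengthen less than C9-C3. It reasoned that N6 would stay anchored by donation into the developing alkyne carbon. It thought the carbon-carbon bond would have to stretch far before the new nitrogen-carbon bond could form. The forecaster judged the net step to be roughly thermoneutral to endothermic, and it expected a transition state central between reactant and products. It guessed a value for the barrier and a value for each of those two lengths.

I turn to the energies. Energies are given in electronic energy at ωB97M-V/def2-TZVP//B3LYP-D3(BJ)/def2-SVP in the gas phase, unless something else is named, and a barrier is counted from the minimum at the reactant end of the path.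

How high is the climb? The barrier in electronic energy above the minimum at the reactant end of the path in the gas phase, always with the saddle point and the minima on both sides as optimised at B3LYP-D3(BJ)/def2-SVP, comes to 89.4 kcal/mol at B3LYP-D3(BJ)/def2-SVP, 86.2 kcal/mol at M06-2X/def2-TZVP and 85.7 kcal/mol at ωB97M-V/def2-TZVP. The blind forecast of 55.0 kcal/mol for the barrier in electronic energy above the minimum at the reactant end of the path at ωB97M-V/def2-TZVP//B3LYP-D3(BJ)/def2-SVP in the gas phase was 30.7 kcal/mol too low.

I go to the carbon-carbon bond that breaks. The path opens with C9-C3 measuring 1.47 Å at the reactant end of the path, and the saddle point has C9-C3 measuring 2.07 Å at the transition state. On this distance, the forecast of 2.15 Å for C9-C3 was 0.08 Å too long, which counts as a hit.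

Then the bond from N6 to C4. The path opens with N6-C4 measuring 1.40 Å at the reactant end of the path, and the saddle point has N6-C4 measuring 1.52 Å at the transition state. The forecast of 1.95 Å for N6-C4 was 0.43 Å too long.

Now the new bond. The saddle point has N6-C9 measuring 1.59 Å, and the path closes with N6-C9 measuring 1.40 Å at the product end of the path.

Lengths are done, so I move on to electrons. The bond orders are of Wiberg's kind, in the IAO basis and the charges are IAO charges, at B3LYP-D3(BJ)/def2-SVP. The saddle point shows N6-C9 with a bond order of 0.80 at the transition state, C9-C3 with a bond order of 0.43 and N6-C4 with a bond order of 0.82. The remaining bond on my list comes with C4-C3 with a bond order of 1.91.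

Two atoms get a look. The path opens with -0.11 e on N6 at the reactant end of the path, and the saddle point has 0.11 e on N6 at the transition state. For the other atom, the path opens with -0.31 e on C3 at the reactant end of the path, and the saddle point has -0.38 e on C3 at the transition state.

How far has each bond come? N6-C9 stands at 70% of its change in bond order. C9-C3 stands at 61% of its change in bond order. N6-C4 stands at 26% of its change in bond order. I set the bonds side by side: at the transition state, C9-C3 is further along than N6-C4. And at the transition state, N6-C4 is less advanced than N6-C9. By bond order N6-C9 is also ahead of C9-C3, so the forecaster's guess that the carbon-carbon bond would lead the new bond does not hold. On average the three forming and breaking bonds stand at 52% of their change in bond order at the transition state. The calculation adds a synchronicity of 0.75 at the transition state. The blind forecast that the transition state would be central holds: the saddle point is central.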